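Start with what you can read off the drawing: `[CH2:1]=[S+:7][O-:4].C[C:9]#[C:3]C(F)F>>C[C:9]1=[C:3](C(F)F)[O:4][S:7][CH2:1]1`. C3 carries the difluoromethyl group and C9 a methyl group, while C1 is an unsubstituted methylene end on S7, and S7 also bears O4. What has to happen? C1-C9 forms, O4-C3 forms, and a ring of five atoms closes through C9, C3, O4, S7 and C1. C1-S7 drops to a single bond, and C3-C9 drops from a triple to a double bond.

The step drawn here, read from left to right, is a 1,3-dipolar cycloaddition of a sulfine (a thiocarbonyl oxide) to an alkyne.

The saddle point and the minima on both sides were optimised at B3LYP-D3(BJ)/def2-SVP, and every other level you will meet is a single point on those geometries. At the saddle point the reacting atoms form a ring of five atoms. So what is open? How high is the barrier at the geometry's own level, what do the other levels give, and how far does each of them stand from the geometry's own?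

Now to the energies: what follows is electronic energy at B3LYP-D3(BJ)/def2-SVP in the gas phase wherever nothing else is named, with each barrier counted from the complex of the two partners. The calculation gives the step a barrier of 18.9 kcal/mol in electronic energy above the complex of the two partners at B3LYP-D3(BJ)/def2-SVP in the gas phase. Take the other levels one functional after another and one basis set after another. You start with a barrier of 21.3 kcal/mol in electronic energy above the complex of the two partners at B3LYP/def2-SVP//B3LYP-D3(BJ)/def2-SVP in the gas phase. Then comes a barrier of 18.1 kcal/mol in electronic energy above the complex of the two partners at B3LYP-D3(BJ)/6-31G(d)//B3LYP-D3(BJ)/def2-SVP in the gas phase. Another basis set brings a barrier of 23.7 kcal/mol in electronic energy above the complex of the two partners at B3LYP-D3(BJ)/def2-TZVP//B3LYP-D3(BJ)/def2-SVP in the gas phase. Turning to the second functional, you find a barrier of 22.9 kcal/mol in electronic energy above the complex of the two partners at ωB97X-D/6-311+G(d,p)//B3LYP-D3(BJ)/def2-SVP in the gas phase. Its other basis set brings a barrier of 27.6 kcal/mol in electronic energy above the complex of the two partners at ωB97X-D/def2-TZVP//B3LYP-D3(BJ)/def2-SVP in the gas phase.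

And the product end of the path? The geometry's own level has a reaction energy in electronic energy between the minima at the two ends of the path at B3LYP-D3(BJ)/def2-SVP in the gas phase that comes to -57.4 kcal/mol. In the same order, you start with a reaction energy in electronic energy between the minima at the two ends of the path at B3LYP/def2-SVP//B3LYP-D3(BJ)/def2-SVP in the gas phase that comes to -55.3 kcal/mol. Next stands a reaction energy in electronic energy between the minima at the two ends of the path at B3LYP-D3(BJ)/6-31G(d)//B3LYP-D3(BJ)/def2-SVP in the gas phase that comes to -57.0 kcal/mol. Then comes a reaction energy in electronic energy between the minima at the two ends of the path at B3LYP-D3(BJ)/def2-TZVP//B3LYP-D3(BJ)/def2-SVP in the gas phase that comes to -40.5 kcal/mol. The second functional opens with a reaction energy in electronic energy between the minima at the two ends of the path at ωB97X-D/6-311+G(d,p)//B3LYP-D3(BJ)/def2-SVP in the gas phase that comes to -55.6 kcal/mol. Last you have a reaction energy in electronic energy between the minima at the two ends of the path at ωB97X-D/def2-TZVP//B3LYP-D3(BJ)/def2-SVP in the gas phase that comes to -46.0 kcal/mol.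

How far does each barrier stand from the geometry's own level, then? Begin with the dispersion term. At B3LYP-D3(BJ)/def2-SVP, in electronic energy, the D3(BJ) dispersion term lowers the barrier, counted from the complex of the two partners, by 2.5 kcal/mol. Now take the basis sets. Going from B3LYP-D3(BJ)/def2-SVP to B3LYP-D3(BJ)/6-31G(d)//B3LYP-D3(BJ)/def2-SVP, in electronic energy in the gas phase, moves the barrier, counted from the complex of the two partners, by 0.8 kcal/mol, which counts as about the same. Going from B3LYP-D3(BJ)/def2-SVP to B3LYP-D3(BJ)/def2-TZVP//B3LYP-D3(BJ)/def2-SVP, in electronic energy in the gas phase, raises the barrier, counted from the complex of the two partners, by 4.8 kcal/mol. What about the second functional, with its two basis sets? Going from B3LYP-D3(BJ)/def2-SVP to ωB97X-D/6-311+G(d,p)//B3LYP-D3(BJ)/def2-SVP, in electronic energy in the gas phase, raises the barrier, counted from the complex of the two partners, by 4.1 kcal/mol. Going from B3LYP-D3(BJ)/def2-SVP to ωB97X-D/def2-TZVP//B3LYP-D3(BJ)/def2-SVP, in electronic energy in the gas phase, raises the barrier, counted from the complex of the two partners, by 8.8 kcal/mol.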